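`C[NH:6][CH2:3][C:7](N)=[C:5]=[O:2]`

Question: how does the nitrogen N6 of `C[NH:6][CH2:3][C:7](N)=[C:5]=[O:2]` travel from C3 to C5 to give `C=C(N)C(=O)NC`, where on the path does the transition state lie, and how high is the barrier?

Start with the structures as drawn. In the labelled reactant `C[NH:6][CH2:3][C:7](N)=[C:5]=[O:2]`, N6 is a secondary amine nitrogen that carries a methyl group and a hydrogen and is bonded to the methylene carbon C3. C3 is bonded to C7, which carries a primary amino group and is doubly bonded to C5. C5 in turn is doubly bonded to O2 and bears nothing else. In the labelled product `C[NH:6][C:5](=[O:2])[C:7](N)=[CH2:3]`, N6 sits on C5 as the nitrogen of an amide, and C3 is a terminal methylene carbon doubly bonded to C7. The bond N6-C5 forms. The bond C3-N6 breaks. C3-C7 rises to a double bond, and C7-C5 drops to a single bond. The reacting atoms N6, C5, C7 and C3 form a ring of four atoms at the transition state.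

What would one expect from these structures alone? The forecaster reasoned that the amine nitrogen should attack the electrophilic carbon between C7 and O2, so that N6 would swing toward C5 at the outset. It reasoned that cutting an ordinary carbon-nitrogen single bond unaided would be costly, and that the cut should become easier once the nitrogen was anchored at its new carbon. The forecaster therefore expected N6-C5 to change before C3-N6, and it expected a path in two recognisable stages through a single transition state. The forecaster thought that the four-membered arrangement and poor overlap of the nitrogen lone pair would make up the barrier, and that the amino group on C7 would add somewhat to it. It judged that the release of energy on the way to the amide should pull the transition state back toward the reactant side of the bond breaking, and its guess for the position was central.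

Now follow the path. Two conventions come in here: barriers are counted from the minimum at the reactant end of the path; unless something else is named they are given in electronic energy, in the gas phase, at B3LYP-D3(BJ)/def2-SVP, and the bond orders are of Wiberg's kind, in the IAO basis. The thing to look at on the reactant side is the distance between N6 and C5, set against the bond that still ties N6 to C3: 25% into the stretch of the path in which the bonds change, the electronic energy at B3LYP-D3(BJ)/def2-SVP in the gas phase stands at 6.8 kcal/mol above the minimum at the reactant end of the path; N6-C5 is 2.01 Å long (bond order 0.31), C3-N6 is 1.48 Å long (0.97).

Where does the top of the path lie? In the calculation, the transition state comes at 68% of the stretch of the path in which the bonds change. The climb to it is a barrier in electronic energy above the minimum at the reactant end of the path at B3LYP-D3(BJ)/def2-SVP in the gas phase that comes to 31.6 kcal/mol. On the same geometries, the second level yields a barrier in electronic energy above the minimum at the reactant end of the path at ωB97M-V/def2-TZVP//B3LYP-D3(BJ)/def2-SVP in the gas phase that comes to 35.3 kcal/mol. On the height, the blind forecast of 32.0 kcal/mol for the barrier in electronic energy above the minimum at the reactant end of the path at B3LYP-D3(BJ)/def2-SVP in the gas phase was 0.4 kcal/mol too high, which counts as a hit. The blind forecast that the transition state would be central holds: judged by how far the bond changes have come, the transition state is central.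

Beyond the top, look again at the same two bonds of N6: 75% into the stretch of the path in which the bonds change, the electronic energy at B3LYP-D3(BJ)/def2-SVP in the gas phase stands at 26.5 kcal/mol above the minimum at the reactant end of the path; N6-C5 is 1.50 Å long (bond order 0.93), C3-N6 is 2.04 Å long (0.32).

Do the two bonds change one after the other? The computed markers are that N6-C5 is half changed at 55% of the stretch of the path in which the bonds change and that C3-N6 is half changed at 69% of that stretch. Concerning the sequence, the blind forecast that N6-C5 would change before C3-N6 along the path has the numbers leaning in its favour: they put N6-C5 ahead, though not by enough on every measure for a firm call. As to the number of stages, the forecast that the path would run in two stages does not hold: the path runs in one stage.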